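Which bonds have to be made and broken between the labelled atoms in this reaction, `O=c1o[cH:7][cH:4][cH:5][c:1]1F.Br[C:8]#[CH:3]>>O=C1O[C@@H:7]2[CH:4]=[CH:5][C@@:1]1(F)[CH:3]=[C:8]2Br`?

The step drawn here, read from left to right, is a Diels-Alder reaction of a 2-pyrone with an alkyne.

Two bonds form, C1-C3 and C7-C8, and none breaks. The pyrone `O=c1o[cH:7][cH:4][cH:5][c:1]1F` is a six-membered ring holding one oxygen, and that oxygen is bonded to the carbonyl carbon. C7 stands on the other side of the ring oxygen and carries a hydrogen. C1 stands on the other side of the carbonyl carbon and carries the fluorine. Between C7 and C1 lie C4 and C5, each with a hydrogen. The alkyne `[CH:3]#[C:8]Br` has a bromine on C8 and a hydrogen on C3. The new C1-C3 bond joins the fluorine-bearing ring carbon to the hydrogen-bearing alkyne carbon, and the new C7-C8 bond joins the hydrogen-bearing ring carbon to the bromine-bearing alkyne carbon. In the product `O=C1O[C@@H:7]2[CH:4]=[CH:5][C@@:1]1(F)[CH:3]=[C:8]2Br`, the triple bond C3-C8 has become a double bond, C5-C4 rises to a double bond, and C1-C5 and C4-C7 each drop to a single bond.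

The zero of every barrier is the separated molecules; one level serves throughout, B3LYP-D3(BJ)/def2-SVP, and the energies are electronic; the structures are the gas-phase ones throughout, and a solvent model is laid on them in single-point calculations. This step has a barrier of 16.7 kcal/mol in the gas phase and one of 17.4 kcal/mol in a conductor-like polarizable continuum model of toluene; the shift with the change of medium is +0.7 kcal/mol. With 389 steps of this class counted, a median shift of +0.7 kcal/mol is found, and a span of +0.3 kcal/mol to +1.2 kcal/mol for eight of ten; this step belongs to those counted and lies within that span. As for a further step of this class, the barrier in the gas phase plus 0.7 kcal/mol serves as the estimate of the one in the conductor-like model of toluene, the margin being 0.5 kcal/mol, the span's greatest distance from the median; no error of a continuum model is in that margin, only the spread of the shift; at 0.5 kcal/mol the margin is over half of the median's 0.7 kcal/mol: the rule says which way the barrier shifts rather than how far. Put to this step, the rule gives 16.7 kcal/mol plus 0.7 kcal/mol, or 17.4 kcal/mol: to the tenth the barrier computed in the conductor-like model of toluene; with nothing added the gap would be 0.7 kcal/mol.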